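How far along its path does the saddle point lie when this ring gives up carbon dioxide, and does this step go with its class?

Start at the reactant end of the path, before any bond has started to change, with the whole step as drawn: `COC(=O)[C:2]1=[C:6](OC)[CH2:4][O:3][C:9](=O)[CH2:5]1>>COC(=O)[C:2]([C:6](OC)=[CH2:4])=[CH2:5].O=[C:9]=[O:3]`.

The step drawn here, read from left to right, is a retro-hetero-Diels-Alder loss of carbon dioxide from a 3,6-dihydro-2-pyranone to a diene.

Stay for a moment with the molecule on the left, `COC(=O)[C:2]1=[C:6](OC)[CH2:4][O:3][C:9](=O)[CH2:5]1`, and walk round its six-membered ring. C2 carries a double bond to C6. C6 is joined to the methylene carbon C4, C4 to the ring oxygen O3, O3 to the carbonyl carbon C9, C9 to the other methylene carbon C5, and C5 back to C2.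

Now look at what sits on these atoms. C2 bears a methyl ester group, attached through the ester's carbonyl carbon. C6 bears a methoxy group, attached through its oxygen. C4 and C5 each carry two hydrogens and no other group. C9 carries its carbonyl oxygen, which stays on C9 throughout the step. C5 stands between C9 and C2, and C4 stands between O3 and C6. Each of the ring's methylene carbons is thus bonded to one carbon of the ring's double bond.

What has to change? Two ring bonds break: C5-C9, between a methylene carbon and the carbonyl carbon, and C4-O3, between the other methylene carbon and the ring oxygen. The six ring atoms part into a set of four and a set of two, and no new connection between atoms appears. The remaining changes are changes of bond order. C5-C2 rises to a double bond, and C6-C4 rises to a double bond. C2-C6 drops to a single bond. O3-C9 rises to a double bond.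

The set of two, O3 and C9, leaves with the carbonyl oxygen as carbon dioxide, `O=C=O`. The set of four is the chain C5, C2, C6, C4, which is the diene `[CH2:4]=[C:6](OC)[C:2](=[CH2:5])C(=O)OC`. C5 and C4 are its methylene ends, and C2 and C6 are its inner carbons, joined by a single bond. The methyl ester group stays on C2 and the methoxy group stays on C6, each as drawn in the ring.

At B3LYP-D3(BJ)/def2-SVP in the gas phase: electronic energies, counted from the minimum at the reactant end of the path; a bond's progress is the share made of its change in Wiberg bond order between the path's two ends.

44.9 kcal/mol is the barrier, -6.2 kcal/mol the reaction energy.

The saddle point in numbers: C5-C9 1.74 Å (bond order 0.64) and C4-O3 2.17 Å (bond order 0.30).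

The 409 steps of its class, computed alike, have a median of 53% for how far the two breaking bonds have come at the saddle point, and eight of ten lie between 50% and 56%; here it is 52% on the mean: this step lies inside that span.

Of these steps the half with a reaction energy of -0.4 kcal/mol or under has its saddle points at a median of 53%, the other half at 54%: within a point of each other: in this class the two halves do not part; this step is of the half with the lower reaction energies.

Three classes, computed alike and ordered by their median reaction energies, each with that median and, behind it, the median of how far the bonds have come at its saddle points: a Diels-Alder reaction, 3,848 steps: -34.9 kcal/mol, 35%; a ring closure of an alpha-diazoimine to a 1,2,3-triazole, 54 steps: -22.4 kcal/mol, 20%; this step's class, 409 steps: -0.4 kcal/mol, 53%.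

Over the steps of this step's class the bond in C5-C9's place is the further along at the saddle point in 0 of every 100, the one in C4-O3's place in 100; in 0 the two are level or no call can be made; in this step C4-O3 is the further along.

Eight of ten or more of the steps of this step's class keep within 3 points of its median; allow for as much on a next step of the class.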